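The bonds to be made and broken stand in the drawn reaction `[CH:5]#[N+:4][O-:3].C[C:8](C)=[N:9]C(F)(F)F>>C[C:8]1(C)[O:3][N:4]=[CH:5][N:9]1C(F)(F)F`: C5-N9 and O3-C8 have to be made, and no pair of atoms bonded on the left is parted on the right. The step drawn here, read from left to right, is a 1,3-dipolar cycloaddition of a nitrile oxide to an imine. The nitrile oxide is a chain of three heavy atoms, C5, N4 and O3: C5 carries one hydrogen and a triple bond to N4, N4 bears the formal positive charge, and O3, at the other end, bears the formal negative charge. The imine has its double bond between C8 and N9. C8 carries two methyl groups, and N9 carries a trifluoromethyl group. The two ends of the chain are the atoms that gain new partners: C5 bonds to the imine nitrogen N9, and O3 bonds to the imine carbon C8. The product is a neutral five-membered ring, in the order C8, O3, N4, C5, N9, and both formal charges are gone. C5-N4, triple on the left, is the one double bond of this ring. N9-C8 drops to a single bond, and N9 now has three carbon neighbours. The energies are electronic, in the gas phase; a reaction energy is the difference between the separate, relaxed molecules of the two sides; one set of geometries, optimised at B3LYP-D3(BJ)/def2-SVP, serves both levels. At M06-2X/def2-TZVP this step's reaction energy is -41.8 kcal/mol; at ωB97M-V/def2-TZVP it is -43.8 kcal/mol; the shift is -2.0 kcal/mol. Within the class, over 74 counted steps, the same change of level shifts the reaction energy by -2.8 kcal/mol in the median, by -3.5 kcal/mol to -1.8 kcal/mol in eight of ten; among those counted, this step lies inside that span. On a further step of the class, its reaction energy at M06-2X/def2-TZVP less 2.8 kcal/mol stands for the one at ωB97M-V/def2-TZVP, give or take 1.0 kcal/mol (how far that span reaches from its median); what the margin covers is the shift's spread among the counted steps, not the error of either level. For this step the rule yields -41.8 kcal/mol less 2.8 kcal/mol, that is -44.6 kcal/mol, against -43.8 kcal/mol at ωB97M-V/def2-TZVP; the two values lie 0.8 kcal/mol apart, inside the margin.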